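Take the reaction as drawn: `c1(=O)n([n:8][n:3]c2n1cnc2C(=O)N)-c1cccc2ccccc21.[CH3:7][Br:4]>>c1(=O)n2cnc(c2[n:3][n+:8]([CH3:7])n1-c1cccc2c1cccc2)C(=O)N.[Br-:4]`. On the left, N8 sits in a ring between N3 and the ring nitrogen that carries the naphthyl group. That ring has six atoms, holds a carbonyl group and shares an edge with a five-membered ring, which bears the primary amide group. C7 is a methyl carbon, and its one neighbour besides the three hydrogens is Br4. Between the two sides, N8-C7 forms and C7-Br4 breaks. On the right, N8 bears a formal positive charge and Br4 stands alone as bromide.

As drawn, the step is a displacement of halide from an alkyl halide by the ring nitrogen of a pyridine-type heteroarene.

When a barrier for a step like this lands on my desk, I ask two things. Which kind of energy went into the figure, and from what zero was it counted? The convention comes first: values are gas-phase electronic energy, measured from the isolated molecules, unless said otherwise. A neural network potential named OrbMol v2 gave the energies and structures. On that basis this step carries a 38.2 kcal/mol barrier, in electronic energy, above the separated molecules. The path started from a single initial conformer.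

That figure is the bare one, and the next kind of energy gives the step a 51.4 kcal/mol barrier, in free energy (low modes treated after Grimme, at 298 K and 1 atm), above the separate molecules. In that treatment, what each vibration contributes lies between the share of a plain oscillator and that of a free rotor, the softer the vibration the closer to the rotor. On the scale of free energy, the barrier counted from the isolated molecules lies 13.2 kcal/mol higher than in electronic energy.

From where is the barrier counted, though? The two partners can be taken as separate molecules, or as a pair lying in contact. The same saddle point also has a 43.6 kcal/mol barrier, in electronic energy, above the partners' complex. The electronic barrier is 5.4 kcal/mol higher from the two partners' complex than from the isolated molecules. In free energy, that saddle point has a 45.7 kcal/mol barrier, in free energy, above the complex of both partners. The potential imitates ωB97M-V/def2-TZVPD.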